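The forecaster could see the structures and the bonds that change. It could see the level and the medium as well. It could see no number of the calculation. I start from the same place, with the reaction as drawn: `C=[CH:7]C.N[NH:5][CH:6]=O>>C=[C:7](C)[CH:6]=O.N[NH2:5]`. Partner A is `C=[CH:7]C`, which bears H7 and C7, and partner B is `N[NH:5][CH:6]=O`, which bears N5 and C6.

I read the structures before anything else. In partner A, C7 carries H7 and the methyl group, and a double bond joins it to the methylene end. In partner B, N5 carries the second nitrogen, and C6 is the formyl carbon. Comparing the two sides, I see four changes. C7-H7 breaks and N5-C6 breaks. C7-C6 forms and H7-N5 forms. The double bond of the alkene stands on both sides, and so does the carbon-oxygen double bond on C6. The reacting atoms C7, H7, N5 and C6 form a ring of four atoms at the transition state. I fix that ring in my mind and turn to what the forecaster made of it.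

The forecaster reasoned that the vinylic C7-H7 would be a strong bond to break. The forecaster thought that N5-C6 would lose partial double-bond character as it stretched. The forecaster argued that the ring of four atoms would force a bent path on H7. It thought these costs would all go into the barrier, and it guessed a figure for that barrier. The forecaster reasoned that the bonds lost and the bonds gained would balance. It concluded that the transition state should sit near the middle of the path. There C7-H7 should be stretched but unbroken. N5-C6 should be lengthened as well. It guessed a length for each of these two bonds.

Now the calculation, and geometry comes before energy. The saddle point has a single imaginary frequency of 1654i cm-1. Of the stretching of the four forming and breaking bonds in the imaginary mode, C7-H7 makes up 59%. Of the stretching of the four forming and breaking bonds in the imaginary mode, H7-N5 makes up 40%. Along the path the bonds change in one stage.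

I take the breaking bonds one at a time. Start with the carbon-hydrogen bond on the alkene. The optimised structure has a C7-H7 distance of 1.10 Å at the reactant end of the path and a C7-H7 distance of 1.45 Å at the transition state. The forecast of 1.38 Å for C7-H7 is 0.07 Å shorter than the calculated value and counts as a hit.

The bond between N5 and C6 is next. Here the path shows an N5-C6 distance of 1.36 Å at the reactant end of the path and an N5-C6 distance of 1.59 Å at the transition state. The forecast of 1.80 Å for N5-C6 is 0.21 Å longer than the calculated value.

The two new bonds still need their numbers. The saddle point has a C7-C6 distance of 1.98 Å and an H7-N5 distance of 1.26 Å. The finished bonds stand at a C7-C6 distance of 1.49 Å at the product end of the path and an H7-N5 distance of 1.02 Å.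

Lengths are one measure. Bond orders are another, and I want them for all four bonds. Bond orders are Wiberg bond orders in the IAO basis and charges are IAO charges, at B3LYP-D3(BJ)/def2-SVP. The bond order of N5-C6 at the transition state, 0.76, is larger than that of C7-H7, 0.33. The bond order of C7-C6 at the transition state, 0.44, and that of H7-N5, 0.46, are about the same. Now I convert those into progress. C7-H7 has made 65% of its change in bond order at the transition state, and H7-N5 has made 50% of its change in bond order. C7-C6 has made 43% of its change in bond order, and N5-C6 has made 40% of its change in bond order. The four forming and breaking bonds have made 49% of their change in bond order on average. The blind forecast that the transition state would be central holds: the transition state is central.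

Then the charge on each partner. Partner A has given up 0.06 e of charge at the transition state, and partner B has taken up 0.06 e of charge at the transition state.

Energy is what remains, so I settle the convention now. What follows is electronic energy at ωB97M-V/def2-TZVP on geometries from B3LYP-D3(BJ)/def2-SVP in the gas phase wherever nothing else is named, with each barrier counted from the complex of the two partners. The step as a whole carries a reaction energy of 11.1 kcal/mol in electronic energy between the minima at the two ends of the path at ωB97M-V/def2-TZVP//B3LYP-D3(BJ)/def2-SVP in the gas phase. At this level the step lies uphill of the balance that the forecaster expected between the bonds lost and the bonds gained. For the climb I begin with a 72.0 kcal/mol barrier in electronic energy above the complex of the two partners at B3LYP-D3(BJ)/def2-SVP in the gas phase. Next I split the climb into its parts. The 35.1 kcal/mol of electronic energy to distort partner A, the 29.0 kcal/mol of electronic energy to distort partner B and the electronic interaction energy of 3.5 kcal/mol between them add up to the barrier of 67.6 kcal/mol in electronic energy above the separated molecules at B3LYP-D3(BJ)/def2-SVP in the gas phase. Keep basis-set superposition in mind: with a double-zeta basis, partners that sit close use each other's basis functions, so the complex and the saddle point both come out a few kcal/mol too low relative to the separated molecules. The electronic distortion energy of partner A at B3LYP-D3(BJ)/def2-SVP in the gas phase, 35.1 kcal/mol, is larger than that of partner B, 29.0 kcal/mol.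

Two further figures remain for the climb from the complex. One is a 74.7 kcal/mol barrier in electronic energy above the complex of the two partners at M06-2X/def2-TZVP//B3LYP-D3(BJ)/def2-SVP in the gas phase. The other is a 75.4 kcal/mol barrier in electronic energy above the complex of the two partners at ωB97M-V/def2-TZVP//B3LYP-D3(BJ)/def2-SVP in the gas phase. The blind forecast of 62.0 kcal/mol for the barrier in electronic energy above the complex of the two partners at ωB97M-V/def2-TZVP//B3LYP-D3(BJ)/def2-SVP in the gas phase lies 13.4 kcal/mol under the calculated value.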